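The bonds at stake in `C[N+:4](=[CH2:2])[CH-:9]/[CH:7]=[C:6](/c1ccccc1Cl)[CH3:8]>>C[N:4]([CH3:2])/[CH:9]=[CH:7]\[C:6](c1ccccc1Cl)=[CH2:8]` are two: H8-C2 forms and H8-C8 breaks. The step drawn here, read from left to right, is a [1,6] shift of hydrogen from a methyl group, cis to the dipole on the far carbon of the vinyl group, to the methylene end of a vinyl azomethine ylide, giving an N-methyl-1-aminodiene. The labels show what else the transfer has to rearrange. H8 has to cross from C8 to C2, and the chain between them runs through C6, C7, C9 and N4. In the reactant, N4 carries the formal positive charge and is joined to C2 by a double bond, C9 carries the formal negative charge, and C7 is double-bonded to C6, which bears the chlorophenyl group and the methyl carbon C8. In the product, C2 belongs to a methyl group on a neutral nitrogen, and both formal charges are gone. The drawn product therefore needs a new pattern of double bonds along the chain. N4-C2 drops to a single bond, and so does C6-C7. C7-C9 rises to a double bond, and C8-C6 rises to a double bond.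

How high is the saddle point of this transfer? What number does that height take when the method used to evaluate the energy changes on one set of structures? And what energy separates the two ends of the path? The barrier of one saddle point can be quoted as several numbers, each correct for its own setting, so the convention comes first. Unless something else is named, an energy here is an electronic energy at ωB97M-V/def2-TZVP on geometries from B3LYP-D3(BJ)/def2-SVP in the gas phase and a barrier is counted from the reactant at its lowest located minimum. The hydrogen transfer from C8 to C2 has a barrier of 7.7 kcal/mol above the reactant at its lowest located minimum, in electronic energy at ωB97M-V/def2-TZVP//B3LYP-D3(BJ)/def2-SVP in the gas phase.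

Other levels can be applied to the same structures. One set of structures, the saddle point and the minima on both sides as optimised at B3LYP-D3(BJ)/def2-SVP, gives a barrier in electronic energy above the reactant at its lowest located minimum in the gas phase of 6.4 kcal/mol at B3LYP-D3(BJ)/def2-SVP, 7.8 kcal/mol at M06-2X/6-311+G(d,p), 4.5 kcal/mol at PBE0-D3(BJ)/def2-SVP, 5.0 kcal/mol at ωB97X-D/def2-SVP and 7.7 kcal/mol at ωB97M-V/def2-TZVP. Each of these can also be read against the level that supplied the geometries. Each comparison concerns this one saddle point on these fixed structures. For the first comparison, going from B3LYP-D3(BJ)/def2-SVP to M06-2X/6-311+G(d,p)//B3LYP-D3(BJ)/def2-SVP, in electronic energy in the gas phase, raises the barrier, counted from the reactant at its lowest located minimum, by 1.4 kcal/mol. For the second, going from B3LYP-D3(BJ)/def2-SVP to PBE0-D3(BJ)/def2-SVP//B3LYP-D3(BJ)/def2-SVP, in electronic energy in the gas phase, lowers the barrier, counted from the reactant at its lowest located minimum, by 1.9 kcal/mol. For the third, going from B3LYP-D3(BJ)/def2-SVP to ωB97X-D/def2-SVP//B3LYP-D3(BJ)/def2-SVP, in electronic energy in the gas phase, lowers the barrier, counted from the reactant at its lowest located minimum, by 1.4 kcal/mol.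

What remains is the end of the path, the diene with its neutral nitrogen. The step has a reaction energy that comes to -21.4 kcal/mol between the minima at the two ends of the path, in electronic energy at B3LYP-D3(BJ)/def2-SVP in the gas phase. The step also has a reaction energy that comes to -25.6 kcal/mol between the minima at the two ends of the path, in electronic energy at ωB97M-V/def2-TZVP//B3LYP-D3(BJ)/def2-SVP in the gas phase.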